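Bonds to keep straight in `CC(C)[C@@H](C)[c:9]1[n:6][s:1][c:4](=O)[o:7]1>>CC(C)[C@@H](C)[C:9]#[N+:6][S-:1].O=[C:4]=[O:7]`: C9-O7 breaks and S1-C4 breaks. Those are the two breaks, and no new pair of atoms gets joined anywhere in this step. As drawn, from left to right, this step is a loss of carbon dioxide from a 1,3,4-oxathiazol-2-one to a nitrile sulfide.

Start with the reactant, `CC(C)[C@@H](C)[c:9]1[n:6][s:1][c:4](=O)[o:7]1`. It is a single five-membered ring with a carbonyl group in it and a branched alkyl side chain on it. Walking round the ring by labels: C9 is bonded to N6, N6 to S1, S1 to C4, C4 to O7, and O7 back to C9. C4 carries the exocyclic oxygen of the carbonyl group and sits between S1 and O7 in the ring. S1, N6 and O7 carry no substituent. C9 carries the side chain. The side-chain atom attached to C9 is a stereocentre bearing one hydrogen, one methyl group and one isopropyl group. The reactant as drawn has no formal charges.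

Now the two products, and where each ring atom goes. Three ring atoms end up in one product and two in the other. `O=[C:4]=[O:7]` is carbon dioxide: it holds C4, O7 and the carbonyl oxygen, with C4 in the middle. C4-O7 rises to a double bond. `CC(C)[C@@H](C)[C:9]#[N+:6][S-:1]` is the nitrile sulfide: it holds C9, N6 and S1 as an open chain. C9-N6 is drawn there as a triple bond, with a formal plus on N6 and a formal minus on S1, so this product is neutral overall. The nitrogen-sulfur bond stays in place through the step and is drawn as a single bond in the product.

So the ring is cut at two places, one on either side of the C4 and O7 pair. Atom check for later me: every atom of the reactant reappears in the two products, and nothing comes in from outside. The side chain stays on C9, and the stereocentre keeps its hydrogen, its methyl group and its isopropyl group as drawn.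

A bond's progress is the share made of its change in Wiberg bond order from end to end of the path; the energies, electronic, in the gas phase, at B3LYP-D3(BJ)/def2-SVP, count from the minimum at the reactant end of the path. This step's barrier is 31.8 kcal/mol and its reaction energy +8.8 kcal/mol. At the saddle point C9-O7 measures 2.05 Å (bond order 0.27) and S1-C4 measures 2.18 Å (bond order 0.54). On the mean the two breaking bonds have come 61% of their way at the saddle point; the 44 steps of its class computed alike show a median of 62%, eight of ten between 61% and 63%: this step lies at the lower edge of that span. Up to a reaction energy of +8.6 kcal/mol, their median, these steps make up the less uphill half, with saddle points at a median of 62%; the other half at 62%: in this class the two halves do not part clearly; this step is of the more uphill half. Its class beside two others computed alike, in the order of their median reaction energies; each gives that median and the median of how far the bonds have come at the saddle points: a 1,3-dipolar cycloaddition of a nitrile sulfide to an alkene, 410 steps: -33.6 kcal/mol, 27%; a six-electron ring closure of a dienylketene to a cyclohexa-2,4-dienone, 94 steps: -28.2 kcal/mol, 28%; this step's class, 44 steps: +8.6 kcal/mol, 62%. Over the steps of this step's class the bond in C9-O7's place is the further along at the saddle point in 100 of every 100, the one in S1-C4's place in 0; in 0 the two are level or no call can be made; in this step C9-O7 is the further along. At the more reliable ωB97M-V/def2-TZVP the median reaction energy for this step's class would be about +18 kcal/mol in place of +8.6 kcal/mol. At ωB97M-V/def2-TZVP the median reaction energy for the 1,3-dipolar cycloaddition of a nitrile sulfide to an alkene would be about -44 kcal/mol in place of -33.6 kcal/mol.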